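`Br[C:2]#[N+:4][O-:8].C[C@H](Br)[CH:1]=[O:3]`

Bromine sits on both partners: directly on C2, the carbon of the nitrile oxide, and on the carbon next to C1, the aldehyde carbon of the other molecule: `Br[C:2]#[N+:4][O-:8].C[C@H](Br)[CH:1]=[O:3]>>C[C@H](Br)[C@H:1]1[O:8][N:4]=[C:2](Br)[O:3]1`. The step drawn here, read from left to right, is a 1,3-dipolar cycloaddition of a nitrile oxide to a carbonyl group. On the left stands the nitrile oxide `[O-:8][N+:4]#[C:2]Br`, with C2 triple-bonded to N4, a positive formal charge on N4 and a negative one on O8. Its partner `C[C@H](Br)[CH:1]=[O:3]` is an aldehyde with C1 double-bonded to O3 and a hydrogen on C1, and the carbon next to C1 is a stereocentre as drawn. On the right stands a single molecule, `C[C@H](Br)[C@H:1]1[O:8][N:4]=[C:2](Br)[O:3]1`, a five-membered ring of C1, O8, N4, C2 and O3. Two bonds are new: C2-O3 forms and O8-C1 forms. C2-N4 drops to a double bond, and O3-C1 drops to a single bond. N4 and O8 carry no formal charge on the product side. C1 is a new stereocentre, drawn with one configuration. Throughout this class two molecules become one; for both reaction energies the reactant side's energy is taken off the product side's: a difference between the separate, relaxed molecules of the two sides; the geometries, the harmonic frequencies and the energies all come from one level, B3LYP-D3(BJ)/def2-SVP in the gas phase. This step's reaction energy is -37.0 kcal/mol in electronic energy and -33.4 kcal/mol with zero-point energy: a correction of +3.6 kcal/mol. The correction is a change in zero-point energy, the energy that every vibration keeps even at absolute zero: two molecules end as one, so free motion has turned into further vibrations, and the product side holds more zero-point energy. Leaving the class aside and counting all 22,029 computed steps in which two molecules become one, none larger than 28 non-hydrogen atoms, the median correction is +4.5 kcal/mol, four in five from +3.4 kcal/mol to +5.6 kcal/mol; so a step of no known class is estimated by its electronic reaction energy plus 4.5 kcal/mol, with 1.1 kcal/mol as the margin. That margin comes from the classes counted, most of them cycloadditions, and holds less often outside them. For the 73 steps counted in this class alone the correction has a median of +3.8 kcal/mol and spans +3.1 kcal/mol to +4.8 kcal/mol in four cases of five; the step told here stands inside that range. The class's rule gives a further step's reaction energy with zero-point energy as its electronic reaction energy plus 3.8 kcal/mol, give or take 1.0 kcal/mol (how far that range reaches from its median); such a margin covers the correction alone and says nothing of how accurate either reaction energy is. Worked on this step, the rule by the count of molecules gives -32.5 kcal/mol; computed: -33.4 kcal/mol; 0.9 kcal/mol apart, inside the count's margin of 1.1 kcal/mol. By the class's rule the estimate is -37.0 kcal/mol plus 3.8 kcal/mol, or -33.2 kcal/mol: a gap of 0.2 kcal/mol to the computed -33.4 kcal/mol, inside that rule's margin of 1.0 kcal/mol; here the class's rule comes nearer. B3LYP-D3(BJ)/def2-SVP puts this step's electronic reaction energy too high: on the same geometries ωB97M-V/def2-TZVP gives -45.9 kcal/mol.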